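`CC(=O)N(C)[c:7]1[n:8][n:1][cH:9][n:4][n:5]1.[CH:3]#[CH:10]`

Which bonds have to be made here, and which broken, if you go by the atom labels: are C7-C3 and C9-C10 the new ones? Read the reaction as drawn: `CC(=O)N(C)[c:7]1[n:8][n:1][cH:9][n:4][n:5]1.[CH:3]#[CH:10]>>CC(=O)N(C)[C@:7]12[N:8]=[N:1][C@H:9]([N:4]=[N:5]1)[CH:10]=[CH:3]2`. The step drawn here, read from left to right, is a Diels-Alder reaction of an azine with an alkyne.

What do you have on the left? One molecule is a six-membered ring of two carbons and four nitrogens, running C7, N8, N1, C9, N4, N5. The other is acetylene, with C3 and C10 joined by a triple bond and one hydrogen on each carbon. C9 carries a hydrogen. C7 carries an amide nitrogen, and that nitrogen bears a methyl group and an acetyl group. What is new on the right? You find C7-C3 and C9-C10 as new bonds, and no link between two atoms is gone. Each of C7-N8, C7-N5, C9-N1 and C9-N4 drops to a single bond, and each of N8-N1 and N5-N4 rises to a double bond. C3-C10 stands as a double bond on the product side. And the product? It is one bicyclic molecule, with C7 and C9 as bridgeheads and three two-atom bridges between them.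

Electronic energies in the gas phase are used throughout; the two levels differ in how the energy is computed, not in the structures: the geometries are those of B3LYP-D3(BJ)/def2-SVP; a reaction energy is the difference between the separate, relaxed molecules of the two sides. From M06-2X/def2-TZVP to ωB97M-V/def2-TZVP this step's reaction energy goes from -33.5 kcal/mol to -36.2 kcal/mol: the reaction energy shifts by -2.7 kcal/mol. In this class, with 182 steps counted, the median shift is -3.1 kcal/mol, with eight of ten between -4.0 kcal/mol and -2.2 kcal/mol; this step, one of those counted, lies inside that span. On a further step of the class, take 3.1 kcal/mol off its reaction energy at M06-2X/def2-TZVP to estimate the one at ωB97M-V/def2-TZVP, with a margin of 0.9 kcal/mol, as far as that span reaches from the median; such a margin covers the move from one level to the other and says nothing of the error left at the second. Worked on this step, -33.5 kcal/mol less 3.1 kcal/mol makes -36.6 kcal/mol, against -36.2 kcal/mol at ωB97M-V/def2-TZVP, 0.4 kcal/mol away, inside the margin; without the median shift the two values lie 2.7 kcal/mol apart.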